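Exam question: starting from the structures, follow the reaction `C[C:8](C)=[N+:4]=[N-:5].C[C:1]#[C:3]C(F)F>>C[C:8]1(C)[N:4]=[N:5][C:3](C(F)F)=[C:1]1C` along its path and state where its transition state lies and how high its barrier stands.

Two bonds have to be made, C8-C1 and N5-C3, and each joins one end of the diazo compound to one end of the alkyne. C8-N4 drops to a single bond. C1-C3, drawn as a triple bond in the alkyne, is drawn as a double bond in the ring. In the diazo compound, C8 carries two methyl groups, N4 stands in the middle with the formal positive charge, and N5 is the terminal nitrogen with the formal negative charge. In the alkyne, C1 carries a methyl group and C3 carries a difluoromethyl group. In the drawn product, C8 keeps both methyl groups, C1 keeps its methyl group and C3 keeps its difluoromethyl group. The atoms of the new ring run C8, N4, N5, C3, C1 and back to C8. That ring holds five atoms.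

As drawn, from left to right, this step is a 1,3-dipolar cycloaddition of a diazo compound to an alkyne.

Now the path is followed from the reactant end. Unless something else is named, an energy here is an electronic energy at B3LYP-D3(BJ)/def2-SVP in the gas phase and a barrier is counted from the complex of the two partners. The bond orders are of Wiberg's kind, in the IAO basis. The path runs in one stage.

Where does the transition state lie? The transition state comes at 32% of the stretch of the path in which the bonds change.

How high does it stand? The climb to it comes out as a barrier of 15.7 kcal/mol in electronic energy above the complex of the two partners at B3LYP-D3(BJ)/def2-SVP in the gas phase. Beside it stands a barrier of 16.0 kcal/mol in electronic energy above the complex of the two partners at ωB97M-V/def2-TZVP//B3LYP-D3(BJ)/def2-SVP in the gas phase.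

How far have the two forming bonds changed at that point? At the transition state the two forming bonds stand, on average, at 24% of their change in bond order; under 40% counts as early and over 60% as late, so it is early; the per cent of the stretch measures something else, the place on the way.

What lengths and bond orders do C8-C1 and N5-C3 have near the middle of the stretch? The point at 49% of the stretch of the path in which the bonds change has an electronic energy at B3LYP-D3(BJ)/def2-SVP in the gas phase of 11.2 kcal/mol above the complex of the two partners, with 2.10 Å for C8-C1 (bond order 0.52), 2.12 Å for N5-C3 (0.45).

And where do C8-C1 and N5-C3 stand near the end of that stretch? The point at 98% of that stretch has an energy of -36.1 kcal/mol, with 1.57 Å for C8-C1 (bond order 0.95), 1.53 Å for N5-C3 (1.00).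

The point at 98% of that stretch is not the path's end: its energy stands 15.5 kcal/mol above the minimum at the product end of the path. The calculation gives a reaction energy of -51.6 kcal/mol in electronic energy between the minima at the two ends of the path at B3LYP-D3(BJ)/def2-SVP in the gas phase.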